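Read as drawn, the reactant `C[NH:5][NH:7][CH:9](N)N` is a chain in which N5 carries a methyl group and the hydrogen H5, and is bonded to N7. N7 in turn is bonded to C9, a carbon that bears two amino groups and the hydrogen H9. The two hydrogens that leave thus sit on atoms separated by N7. In the products `C/[N:5]=[NH+:7]\[C-:9](N)N` and `[H][H]`, N5 is doubly bonded to N7, N7 carries a formal positive charge and C9 a formal negative charge, while both amino groups remain on C9.

The bookkeeping of the step can be taken from these drawings. N5-H5 breaks, C9-H9 breaks, and H9-H5 forms, so that dihydrogen is released in the same step. At the saddle point the reacting atoms N5, H5, H9, C9 and N7 form a ring of five atoms. The saddle point and the minima on both sides of it were optimised at B3LYP-D3(BJ)/def2-SVP; every other level enters as a single point on those structures.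

Two questions are open for this case. How high is the climb to the saddle point at the level of the geometries? How does that number stand when the same structures are evaluated at the other levels? One convention is needed to begin with: what follows is electronic energy at B3LYP-D3(BJ)/def2-SVP in the gas phase wherever nothing else is named, with each barrier counted from the minimum at the reactant end of the path.

For the barrier, the calculation gives the following account: keeping the structures of the saddle point and of the minima on both sides as B3LYP-D3(BJ)/def2-SVP gave them, the barrier in electronic energy above the minimum at the reactant end of the path in the gas phase is 57.0 kcal/mol at B3LYP-D3(BJ)/def2-SVP, 58.6 kcal/mol at B3LYP/def2-SVP and 67.4 kcal/mol at M06-2X/def2-TZVP.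

The reaction energies are a separate matter. At the level of the geometries the calculation gives a 42.1 kcal/mol reaction energy in electronic energy between the minima at the two ends of the path at B3LYP-D3(BJ)/def2-SVP in the gas phase. Next comes a 41.9 kcal/mol reaction energy in electronic energy between the minima at the two ends of the path at B3LYP/def2-SVP//B3LYP-D3(BJ)/def2-SVP in the gas phase. The third evaluation gives a 49.5 kcal/mol reaction energy in electronic energy between the minima at the two ends of the path at M06-2X/def2-TZVP//B3LYP-D3(BJ)/def2-SVP in the gas phase.

There remain the shifts of the barrier. As for the dispersion term, at B3LYP-D3(BJ)/def2-SVP, in electronic energy, the D3(BJ) dispersion term lowers the barrier, counted from the minimum at the reactant end of the path, by 1.5 kcal/mol. As for the third level, set against B3LYP-D3(BJ)/def2-SVP, M06-2X/def2-TZVP//B3LYP-D3(BJ)/def2-SVP raises the barrier, counted from the minimum at the reactant end of the path, by 10.4 kcal/mol, both in electronic energy in the gas phase.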